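`CC(C)C[C@H:7]1[CH:6]=[CH:3][CH2:2][S@:4](=O)[O:5]1`

An isobutyl group sits on C7, the ring carbon that also carries O5, and the methylene carbon C2 stands next to sulfur in the reaction as drawn, `CC(C)C[C@H:7]1[CH:6]=[CH:3][CH2:2][S@:4](=O)[O:5]1>>CC(C)C/[CH:7]=[CH:6]/[CH:3]=[CH2:2].O=[S:4]=[O:5]`. The step drawn here, read from left to right, is a retro-hetero-Diels-Alder loss of sulfur dioxide from a sultine to a diene. The reactant is a six-membered ring of C7, C6, C3, C2, S4 and O5. Its one carbon-carbon double bond joins C3 and C6, each of which bears one hydrogen. S4 carries C2, O5 and a further oxygen, doubly bonded to it, and both S4 and C7 are drawn as stereocentres. The products are two separate molecules. One is an open-chain diene, with C2 as its terminal methylene carbon and the isobutyl group on C7 at the other end. The other is sulfur dioxide, in which S4 holds O5 and the further oxygen. Two single bonds of the ring are gone: C2-S4 breaks and C7-O5 breaks. No bond joins a pair of atoms that were unbonded in the reactant. C3-C6 drops to a single bond. C2-C3 rises to a double bond, as does C6-C7, which is drawn trans. O5-S4 rises to a double bond. All energies are electronic energies in the gas phase; by reaction energy is meant the difference between the separate, relaxed molecules of the two sides; only the level of the energy changes: the geometries are those of B3LYP-D3(BJ)/def2-SVP. This step's reaction energy reads 8.5 kcal/mol at M06-2X/def2-TZVP and 6.5 kcal/mol at ωB97M-V/def2-TZVP, a shift of -2.0 kcal/mol. For this class (326 counted steps), the median shift is -2.0 kcal/mol, with eight of ten between -2.5 kcal/mol and -1.1 kcal/mol; among those counted, this step lies inside that span. With a further step of this class in hand, the reaction energy at ωB97M-V/def2-TZVP is estimated as the one at M06-2X/def2-TZVP less 2.0 kcal/mol, with a margin of 0.9 kcal/mol (how far the span above reaches from its median); what the margin covers is the shift's spread among the counted steps, not the error of either level. On this step 8.5 kcal/mol less 2.0 kcal/mol gives 6.5 kcal/mol, which is the value computed at ωB97M-V/def2-TZVP to the tenth.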